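What is joined to what in this step, and which bonds differ between its two ends?

Start with the groups on the reacting atoms in `C[C:6]#[N+:3][N-:2]/[C:5](C)=[N:4]/c1cccnc1>>C[c:6]1[n:3][n:2][c:5](C)[n:4]1-c1cccnc1`: C6 carries a methyl group, C5 carries a second methyl group, and N4 carries a pyridyl ring, attached through a carbon meta to that ring's nitrogen.

The step drawn here, read from left to right, is a ring closure of an N-imidoyl nitrile imine to a 4H-1,2,4-triazole.

The reactant is an open chain. From C6, a triple bond, C6-N3, leads to N3, which has a formal positive charge. Next comes N2, with a formal negative charge, then a single bond to C5, and a double bond, C5-N4, ends the chain at N4. The product is built on a five-membered ring of two carbons and three nitrogens. Its new bond is C6-N4, and no bond is gone outright. N2-C5 rises to a double bond and C5-N4 drops to a single bond, while C6-N3, triple in the reactant, is drawn as a double bond in the form of the ring with alternating bonds. The formal charges on N3 and N2 are gone. N4 ends with three single bonds, to C5, to C6 and to the pyridyl ring.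

One set of geometries, optimised at B3LYP-D3(BJ)/def2-SVP, serves both levels; reaction energies are differences between the reactant and the product, each at its lowest located minimum; the energies are electronic, in the gas phase. For this step the calculation gives a reaction energy of -53.1 kcal/mol at M06-2X/def2-TZVP and of -57.4 kcal/mol at ωB97M-V/def2-TZVP: a shift of -4.3 kcal/mol. For this class (33 counted steps), shifts run from -4.3 kcal/mol to -3.4 kcal/mol in eight cases of ten, with a median of -3.8 kcal/mol; among those counted, this step lies at the lower end of that span. With a further step of this class in hand, the estimate of the reaction energy at ωB97M-V/def2-TZVP is the value at M06-2X/def2-TZVP less 3.8 kcal/mol, usually to within 0.5 kcal/mol (how far the span above reaches from its median); the margin tells how well the one level can stand in for the other in this class, not how accurate either is. Applied to this step, the rule turns -53.1 kcal/mol into -56.9 kcal/mol (less 3.8 kcal/mol); the calculation at ωB97M-V/def2-TZVP has -57.4 kcal/mol, 0.5 kcal/mol away, inside the margin.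

How often such an estimate holds was counted on some computed cases of the class; for further cases it may hold less often.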